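At the reactant end of the path, before any bond has started to change, the two partners are those on the left of the reaction as drawn: `N#CC[C:6](CC#N)=[S+:8][O-:4].C[C:2]#[C:7]C(F)F>>C[C:2]1=[C:7](C(F)F)[O:4][S:8][C:6]1(CC#N)CC#N`. The step drawn here, read from left to right, is a 1,3-dipolar cycloaddition of a sulfine (a thiocarbonyl oxide) to an alkyne.

In the sulfine, the sulfur atom S8 is bonded to the carbon C6 by a double bond and to the oxygen O4 by a single bond. S8 carries a formal positive charge and O4 a formal negative charge, and O4 has no other neighbour. C6 bears two identical cyanomethyl groups, so each of its two substituents is a methylene unit ending in a cyano group. The alkyne is unsymmetrical. A triple bond joins C2 and C7, C2 bears a methyl group, and C7 bears a difluoromethyl group, whose carbon carries two fluorine atoms and one hydrogen. None of the reacting atoms C6, C2 and C7 holds a hydrogen of its own.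

Reading across to the product, two bonds form. C6-C2 joins the carbon of the sulfine to the alkyne carbon that bears the methyl group, and O4-C7 joins the oxygen of the sulfine to the alkyne carbon that bears the difluoromethyl group. The two ends of the alkyne are therefore distinct in the product as drawn. C6-S8 drops to a single bond, and C6 ends as a saturated carbon bonded to S8, to C2 and to both cyanomethyl groups. C2-C7, a triple bond in the alkyne, is a double bond in the product. The formal charges at S8 and O4 are absent from the product, where S8 and O4 remain neighbours. The product ring runs through C6, C2, C7, O4 and S8 and back to C6, five atoms in all. C2 keeps its methyl group, C7 its difluoromethyl group and C6 its two cyanomethyl groups.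

Between the two ends of the path lies the saddle point, where C6, C2, C7, O4 and S8 make up a ring of five reacting atoms. How far along the path does that saddle point lie, and where does it stand among the steps of its class?

A bond's progress is the share made of its change in Wiberg bond order from end to end of the path; the energies, electronic, in the gas phase, at B3LYP-D3(BJ)/def2-SVP, count from the complex of the two partners. This step's barrier is 22.9 kcal/mol and its reaction energy -52.1 kcal/mol. At the saddle point C6-C2 measures 2.31 Å (bond order 0.32) and O4-C7 measures 2.12 Å (bond order 0.29). The 405 steps of its class, computed alike, have a median of 30% for how far the two forming bonds have come at the saddle point, and eight of ten lie between 28% and 31%; here it is 30% on the mean: this step lies at that median. Halved at the median of their reaction energies, -57.5 kcal/mol, these steps show a median of 29% at the saddle points of the more downhill half and of 30% in the other half: within a point of each other: in this class the two halves do not part; this step is of the less downhill half. Three classes computed alike, in the order of their median reaction energies, each with that median and with the median of how far the bonds have come at its saddle points: this step's own class, 405 steps: -57.5 kcal/mol, 30%; 94 steps of the kind a six-electron ring closure of a dienylketene to a cyclohexa-2,4-dienone: -28.2 kcal/mol, 28%; 210 steps of the kind a Diels-Alder reaction of an azine with an alkene: -7.0 kcal/mol, 42%. On a next step of this step's class allow for 2 points to either side of the class's median: eight of ten or more of its steps lie within that. A basis as small as def2-SVP describes oxidised sulfur poorly. On the same geometries the more reliable ωB97M-V/def2-TZVP gives this step a barrier of 29.8 kcal/mol and a reaction energy of -44.4 kcal/mol. At ωB97M-V/def2-TZVP the median reaction energy for this step's class would be about -50 kcal/mol in place of -57.5 kcal/mol. At ωB97M-V/def2-TZVP the median reaction energy for the Diels-Alder reaction of an azine with an alkene would be about -13 kcal/mol in place of -7.0 kcal/mol.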